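In the furan `CO[c:3]1[cH:6][cH:4]o[cH:7]1` a methoxy group sits on C3, next to the ring carbon C7, while the other carbon beside the ring oxygen, C4, has only the unsubstituted C6 as its neighbour. In the alkene `[CH2:8]=[C:1](C)[N+](=O)[O-]` C1 bears both a methyl group and a nitro group, and C8 is a plain methylene end. The product `CO[C:3]1=[CH:6][C@@H:4]2[CH2:8][C@@:1](C)([N+](=O)[O-])[C@H:7]1O2` shows what must happen: C4-C8 forms and C7-C1 forms, C6-C3 rises to a double bond, and C8-C1 drops to a single bond. The reacting atoms form a ring of six atoms at the transition state, and its shape is exo.

From the structures, the forecaster reasoned that the methoxy group feeds electrons into the furan and that the nitro group makes the alkene an acceptor. This pairing should bring the barrier below that of an unsubstituted furan with a simple alkene. The forecaster thought that joining C7 to the nitro-bearing C1 is the poorer regiochemical pairing, and it reasoned that the four substituents gathering at C1 would add some cost. For the reaction energy, the forecaster argued that the furan gives up its cyclic stabilisation and that the bridged product would be an uneasy ring system. The two new single bonds were expected to outweigh these losses by a moderate margin only.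

A convention is needed at this point: energies are given in electronic energy at ωB97M-V/def2-TZVP//B3LYP-D3(BJ)/def2-SVP in the gas phase, unless something else is named, and a barrier is counted from the separated molecules. The saddle point then stands for a 17.0 kcal/mol barrier in electronic energy above the separated molecules at ωB97M-V/def2-TZVP//B3LYP-D3(BJ)/def2-SVP in the gas phase. On the height of the climb, the blind forecast of 16.0 kcal/mol for the barrier in electronic energy above the separated molecules at ωB97M-V/def2-TZVP//B3LYP-D3(BJ)/def2-SVP in the gas phase lies 1.0 kcal/mol under the calculated value and counts as a hit. The product side comes out with a reaction energy of -21.3 kcal/mol in electronic energy between the separate, relaxed molecules of the two sides at ωB97M-V/def2-TZVP//B3LYP-D3(BJ)/def2-SVP in the gas phase. The blind forecast of -14.0 kcal/mol for the reaction energy in electronic energy between the separate, relaxed molecules of the two sides at ωB97M-V/def2-TZVP//B3LYP-D3(BJ)/def2-SVP in the gas phase lies 7.3 kcal/mol over the calculated value.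

The same saddle point can be quoted in other kinds of energy. With vibrations included at their lowest level, going from electronic energy to electronic energy with zero-point energy at B3LYP-D3(BJ)/def2-SVP in the gas phase raises the barrier, counted from the separated molecules, by 1.3 kcal/mol. For the thermal step beyond that, going from electronic energy to enthalpy at B3LYP-D3(BJ)/def2-SVP in the gas phase moves the barrier, counted from the separated molecules, by 0.7 kcal/mol, which counts as about the same. The free energy of activation is the free-energy difference between the transition state and the chosen starting point, with thermal and entropic contributions included for a stated temperature and standard state. The harmonic treatment yields a 32.0 kcal/mol barrier in free energy (harmonic, 1 atm) above the separated molecules at ωB97M-V/def2-TZVP//B3LYP-D3(BJ)/def2-SVP in the gas phase. Treating the low modes after Grimme leads to a 32.2 kcal/mol barrier in free energy (low modes after Grimme, 1 atm) above the separated molecules at ωB97M-V/def2-TZVP//B3LYP-D3(BJ)/def2-SVP in the gas phase. Changing the standard state alone leaves a 30.1 kcal/mol barrier in free energy (harmonic, 1 M) above the separated molecules at ωB97M-V/def2-TZVP//B3LYP-D3(BJ)/def2-SVP in the gas phase.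

The level of theory is the remaining variable: on the geometries optimised at B3LYP-D3(BJ)/def2-SVP, the saddle point's and those of the minima on both sides, the barrier in electronic energy above the separated molecules in the gas phase comes to 12.3 kcal/mol at B3LYP-D3(BJ)/def2-SVP, 13.8 kcal/mol at M06-2X/6-311+G(d,p), 8.8 kcal/mol at PBE0-D3(BJ)/def2-SVP, 14.7 kcal/mol at ωB97X-D/def2-SVP and 17.0 kcal/mol at ωB97M-V/def2-TZVP. Relative to the geometry's own level, going from B3LYP-D3(BJ)/def2-SVP to PBE0-D3(BJ)/def2-SVP//B3LYP-D3(BJ)/def2-SVP, in electronic energy in the gas phase, lowers the barrier, counted from the separated molecules, by 3.5 kcal/mol. In the other direction, going from B3LYP-D3(BJ)/def2-SVP to M06-2X/6-311+G(d,p)//B3LYP-D3(BJ)/def2-SVP, in electronic energy in the gas phase, raises the barrier, counted from the separated molecules, by 1.5 kcal/mol, and going from B3LYP-D3(BJ)/def2-SVP to ωB97X-D/def2-SVP//B3LYP-D3(BJ)/def2-SVP, in electronic energy in the gas phase, raises the barrier, counted from the separated molecules, by 2.4 kcal/mol.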